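`NC(=O)CC[CH:6]=[O:9].O[CH3:5]`

The ring of reacting atoms at the saddle point has four members, C6, C5, H5 and O9, and the step it belongs to is this one: `NC(=O)CC[CH:6]=[O:9].O[CH3:5]>>NC(=O)CC[CH:6]([OH:9])[CH2:5]O`. The steps classed with this one are steps that start from two molecules, taken from a public data set and computed anew; they share one pattern of bonds with it: a carbon-carbon bond forms, a hydrogen-oxygen bond forms, a carbon-hydrogen bond breaks and a carbon-oxygen double bond becomes a single bond. Membership goes by the changing bonds and by which of them share an atom, not by what else the molecules bear; the largest member has 10 non-hydrogen atoms. One molecule, `NC(=O)CC[CH:6]=[O:9]`, is a chain of four carbons with a primary amide group at one end and an aldehyde group at the other, two methylene groups lying between them. Its reacting atoms are the aldehyde carbon C6, which bears one hydrogen and the chain, and the carbonyl oxygen O9, which bears nothing else. The other molecule, `[CH3:5]O`, is methanol. Its carbon C5 bears the hydroxyl group and three hydrogens, and H5 is one of those three. C5-H5 breaks. C6-C5 forms between the aldehyde carbon and the methanol carbon. O9-H5 forms on the carbonyl oxygen, and in the same step C6-O9 drops to a single bond. New in the product, `NC(=O)CC[CH:6]([OH:9])[CH2:5]O`, is a two-carbon unit with a hydroxyl group on each carbon: C6 now bears O9 as a hydroxyl group, its hydrogen and the chain, and C5 bears its original hydroxyl group and two hydrogens. In this class two molecules meet at the saddle point; level, geometries and harmonic frequencies: B3LYP-D3(BJ)/def2-SVP; ideal gases, 298.15 K, 1 atm each; barriers count from the separated molecules. The Gibbs free energy of activation is the electronic barrier plus the changes in zero-point energy and thermal enthalpy, plus the entropy term, which is minus the temperature times the change in entropy. This step's barrier goes from 72.3 kcal/mol in electronic energy to 82.6 kcal/mol in free energy: by +10.3 kcal/mol. The entropy term alone comes to +12.1 kcal/mol: at the saddle point two molecules move as one unit, and free motion has turned into vibration. 86 steps of the class are counted: their median correction is +9.3 kcal/mol, and four of five run from +7.4 kcal/mol to +10.7 kcal/mol; this step's correction lies inside that range. Adding 9.3 kcal/mol to the electronic barrier of each of these steps gave the one in free energy to within 1.9 kcal/mol in at least four cases in five: the margin to keep. 72.3 kcal/mol plus 9.3 kcal/mol makes 81.6 kcal/mol; computed: 82.6 kcal/mol; the gap, 1.0 kcal/mol, lies inside the margin.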